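Study note on one step, read forward from the drawing. The forecaster thought of `C[O:9][C@@H:6](N)/[N:2]=[CH:8]\C>>C[O:9][C@H:8](C)/[N:2]=[CH:6]\N` as a shift of the methoxy oxygen O9 from C6 across N2 to C8.

First, what the drawing itself says. On the left, C6 carries the amino group, O9 and N2, and N2 is double-bonded to C8, which carries the methyl group. On the right, O9 stands on C8 and the double bond lies between N2 and C6. The amino group stays on C6, the methyl group stays on C8, and N2 stays joined to both carbons. So C6-O9 breaks, C8-O9 forms, C8-N2 drops to a single bond and C6-N2 rises to a double bond. O9, C6, N2 and C8 make up the ring of four atoms at the transition state.

The forecaster judged the amino group on C6 to be the decisive substituent. It reasoned that positive charge would build at C6 as the bond to O9 loosened, and that this charge would spread over the amino nitrogen and N2. The forecaster pictured a cationic fragment paired with a departing alkoxide, and it thought this pairing would keep a four-centre shift within reach. The forecaster expected the charges to stay incompletely separated, and it pictured a tight, strongly polarized ring with O9 bridging C6 and C8. Both carbon-oxygen bonds should be stretched well beyond a normal single bond. Because the shift should release energy and the cationic stabilization should appear as soon as C6-O9 loosened, the forecaster expected C6-O9 to come out somewhat shorter than C8-O9. The geometry around O9 should stay essentially symmetric, so the forecaster concluded that the transition state would be central. The forecaster reasoned from heteroatom shifts with good cation stabilization when it fixed its barrier.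

Now to what the calculation gives. What follows is electronic energy at B3LYP-D3(BJ)/def2-SVP in the gas phase wherever nothing else is named, with each barrier counted from the minimum at the reactant end of the path. The saddle point has a single imaginary frequency of 451i cm-1, and the path runs in one stage. For the step as a whole there is a reaction energy in electronic energy between the minima at the two ends of the path at B3LYP-D3(BJ)/def2-SVP in the gas phase that comes to -13.8 kcal/mol. The climb comes out as a 51.4 kcal/mol barrier in electronic energy above the minimum at the reactant end of the path at B3LYP-D3(BJ)/def2-SVP in the gas phase. The blind forecast of 33.0 kcal/mol for the barrier in electronic energy above the minimum at the reactant end of the path at B3LYP-D3(BJ)/def2-SVP in the gas phase was 18.4 kcal/mol too low.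

Next, the two carbon-oxygen bonds. The new bond shows a C8-O9 distance of 2.08 Å at the transition state. The forecast of 2.15 Å for C8-O9 was 0.07 Å too long, which counts as a hit. The path closes on a C8-O9 distance of 1.44 Å at the product end of the path. The other carbon-oxygen bond has a C6-O9 distance of 1.43 Å at the reactant end of the path. The saddle point has a C6-O9 distance of 2.19 Å at the transition state. The forecast of 2.02 Å for C6-O9 was 0.17 Å too short. Side by side, C8-O9 at the transition state, 2.08 Å, is shorter than C6-O9, 2.19 Å. The forecast that C6-O9 would be the shorter of the two does not hold.

Then the electrons in the ring. The charges are IAO charges and the bond orders are of Wiberg's kind, in the IAO basis. The two carbon-oxygen bonds show a C8-O9 bond order of 0.32 at the transition state and a C6-O9 bond order of 0.28. The two carbon-nitrogen bonds show a C8-N2 bond order of 1.53 and a C6-N2 bond order of 1.26. C8-O9 has made 35% of its change in bond order, and C6-O9 has made 69% of its change in bond order. At the transition state, C6-O9 is further along than C8-O9. Of the stretching of the two forming and breaking bonds in the imaginary mode, C8-O9 makes up 69%. On average the two forming and breaking bonds stand at 52% of their change in bond order at the transition state, with a synchronicity of 0.67 at the transition state. On the overall look of the saddle point, the blind forecast that the transition state would be central holds: this is a central transition state.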